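Let us start with what stands on the board, `FC(F)(F)c1cccc(/[CH:9]=[CH:6]\[O:7][CH2:2][CH:4]=[CH2:8])c1`. C9 carries the aryl ring, which has a trifluoromethyl group at its meta position. C9 is double-bonded to C6, and C6 is bonded to the ether oxygen O7. O7 holds the allyl chain: the methylene C2, then C4, then the terminal methylene C8. The product is `FC(F)(F)c1cccc([C@@H:9]([CH2:8][CH:4]=[CH2:2])[CH:6]=[O:7])c1`. C9-C8 forms and O7-C2 breaks. C6-O7 rises to a double bond, C2-C4 rises to a double bond, C9-C6 drops to a single bond, and C4-C8 drops to a single bond. The reacting atoms make a ring of six at the saddle point, and its shape is a boat.

What would one say from the structures alone? The forecaster reasoned that the new carbonyl group should outweigh the conjugation that the aryl ring gives up. It thought that the cis arrangement of the enol ether would add to the energy released. For the barrier, the forecaster assumed a chair value for an ether of this kind and expected the boat shape to cost something on top. It reasoned that the aryl group with its trifluoromethyl substituent would take a little off.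

Now we need a convention for our energies: unless something else is named, an energy here is an electronic energy at ωB97M-V/def2-TZVP on geometries from B3LYP-D3(BJ)/def2-SVP in the gas phase, and a barrier is counted from the reactant at its lowest located minimum. For the climb to the saddle point we get a 36.5 kcal/mol barrier in electronic energy above the reactant at its lowest located minimum at ωB97M-V/def2-TZVP//B3LYP-D3(BJ)/def2-SVP in the gas phase. The blind forecast of 32.0 kcal/mol for the barrier in electronic energy above the reactant at its lowest located minimum at ωB97M-V/def2-TZVP//B3LYP-D3(BJ)/def2-SVP in the gas phase lies 4.5 kcal/mol under the calculated value. Across the whole step the calculation finds a reaction energy of -15.1 kcal/mol in electronic energy between the separate, relaxed molecules of the two sides at ωB97M-V/def2-TZVP//B3LYP-D3(BJ)/def2-SVP in the gas phase. On that energy balance, the blind forecast of -18.0 kcal/mol for the reaction energy in electronic energy between the separate, relaxed molecules of the two sides at ωB97M-V/def2-TZVP//B3LYP-D3(BJ)/def2-SVP in the gas phase lies 2.9 kcal/mol under the calculated value.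

The same saddle point can be quoted with other numbers, and we write them side by side: with the saddle point and the minima on both sides kept as optimised at B3LYP-D3(BJ)/def2-SVP, the barrier in electronic energy above the reactant at its lowest located minimum in the gas phase comes to 29.5 kcal/mol at B3LYP-D3(BJ)/def2-SVP, 37.8 kcal/mol at M06-2X/6-31G(d), 38.1 kcal/mol at M06-2X/def2-TZVP, 34.6 kcal/mol at ωB97X-D/6-311+G(d,p) and 36.5 kcal/mol at ωB97M-V/def2-TZVP. Next we go through the shifts one by one. Set against B3LYP-D3(BJ)/def2-SVP, M06-2X/6-31G(d)//B3LYP-D3(BJ)/def2-SVP raises the barrier, counted from the reactant at its lowest located minimum, by 8.3 kcal/mol, both in electronic energy in the gas phase. Set against B3LYP-D3(BJ)/def2-SVP, M06-2X/def2-TZVP//B3LYP-D3(BJ)/def2-SVP raises the barrier, counted from the reactant at its lowest located minimum, by 8.6 kcal/mol, both in electronic energy in the gas phase. Set against B3LYP-D3(BJ)/def2-SVP, ωB97X-D/6-311+G(d,p)//B3LYP-D3(BJ)/def2-SVP raises the barrier, counted from the reactant at its lowest located minimum, by 5.1 kcal/mol, both in electronic energy in the gas phase.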